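In the diene `[CH2:5]=[CH:1][C:2](=[CH2:6])Br` the bromine sits on C2, an inner carbon, while C1 bears one hydrogen and both ends, C5 and C6, are methylene carbons. In the partner `[CH2:4]=[C:8](Cl)C=O` the carbon C8 carries both the chlorine and the aldehyde group, and C4 is a plain methylene end. The labelled equation is `Br[C:2]([CH:1]=[CH2:5])=[CH2:6].O=C[C:8](Cl)=[CH2:4]>>O=C[C@:8]1(Cl)[CH2:6][C:2](Br)=[CH:1][CH2:5][CH2:4]1`. Two bonds form: C5-C4 forms between the two unsubstituted ends, and C6-C8 forms between the methylene next to the bromine-bearing carbon and the doubly substituted carbon. Within the diene, C5-C1 drops to a single bond and C2-C6 drops to a single bond, while C1-C2 rises to a double bond. In the other partner, C4-C8 drops to a single bond. The product `O=C[C@@:8]1(Cl)[CH2:4][CH2:5][CH:1]=[C:2](Br)[CH2:6]1` is a cyclohexene in which C8 has become a stereocentre. At the saddle point the reacting atoms form a ring of six atoms, with the diene s-cis and the approach exo. How high does this saddle point lie, and from which starting point is the height counted? How does the answer depend on the level applied to the same geometries? A convention comes before any value: energies are given in electronic energy at ωB97M-V/def2-TZVP//B3LYP-D3(BJ)/def2-SVP in the gas phase, unless something else is named, and a barrier is counted from the separated molecules. Under this convention the calculation finds a barrier in electronic energy above the separated molecules at ωB97M-V/def2-TZVP//B3LYP-D3(BJ)/def2-SVP in the gas phase that comes to 17.2 kcal/mol. The two partners can also meet in a complex ahead of the saddle point, and this complex is a second possible zero. Taken from there, the same saddle point has a barrier in electronic energy above the complex of the two partners at ωB97M-V/def2-TZVP//B3LYP-D3(BJ)/def2-SVP in the gas phase that comes to 19.2 kcal/mol. The level is the next thing to vary, and keeping the structures of the saddle point and of the minima on both sides as B3LYP-D3(BJ)/def2-SVP gave them, the barrier in electronic energy above the separated molecules in the gas phase is 9.5 kcal/mol at B3LYP-D3(BJ)/def2-SVP, 13.3 kcal/mol at M06-2X/6-31G(d), 14.6 kcal/mol at ωB97X-D/def2-SVP and 17.2 kcal/mol at ωB97M-V/def2-TZVP. Each shift can be stated against the level of the geometries: set against B3LYP-D3(BJ)/def2-SVP, M06-2X/6-31G(d)//B3LYP-D3(BJ)/def2-SVP raises the barrier, counted from the separated molecules, by 3.7 kcal/mol, both in electronic energy in the gas phase. Likewise, set against B3LYP-D3(BJ)/def2-SVP, ωB97X-D/def2-SVP//B3LYP-D3(BJ)/def2-SVP raises the barrier, counted from the separated molecules, by 5.0 kcal/mol, both in electronic energy in the gas phase. The distance between the two zeros is also available at the level of the geometries, where counted from the complex of the two partners the barrier in electronic energy at B3LYP-D3(BJ)/def2-SVP in the gas phase is 3.8 kcal/mol higher than counted from the separated molecules. The depth of the complex is no sharp number here: in a double-zeta basis close partners borrow each other's basis functions, and that lowers both the complex and the transition state by a few kcal/mol against the separated molecules.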